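The trifluoromethyl group of `FC(F)(F)[C:2]([CH:5]=[C:10]=[O:7])=[O:1]` stands on C2, the acyl carbon, which also carries the acyl oxygen O1. C2 is joined through C5, a carbon with one hydrogen, to the ketene carbon C10, and O7 is the oxygen of the ketene unit. In `FC(F)(F)[C:3]#[CH:9]` the triple bond links C3, which bears another trifluoromethyl group, to C9, which bears hydrogen. O1 and C10 are the two atoms that can receive the alkyne, and either alkyne carbon can reach either of them. This is the fork.

One way is `FC(F)(F)[C:2]([CH:5]=[C:10]=[O:7])=[O:1].FC(F)(F)[C:3]#[CH:9]>>FC(F)(F)[c:2]1[cH:5][c:10](=[O:7])[cH:9][c:3](C(F)(F)F)[o:1]1`, in which O1-C3 and C10-C9 form: the substituted carbon of the alkyne goes to the acyl oxygen. The other way is `FC(F)(F)[C:2]([CH:5]=[C:10]=[O:7])=[O:1].FC(F)(F)[C:3]#[CH:9]>>FC(F)(F)[c:2]1[cH:5][c:10](=[O:7])[c:3](C(F)(F)F)[cH:9][o:1]1`, in which O1-C9 and C10-C3 form: the substituted carbon goes to the ketene carbon. Each way makes one new carbon-oxygen bond and one new carbon-carbon bond, and the two differ in which alkyne carbon goes where. Both products are six-membered rings holding one ring oxygen. In `[O:7]=[c:10]1[cH:5][c:2](C(F)(F)F)[o:1][c:3](C(F)(F)F)[cH:9]1` the two trifluoromethyl groups stand on the two carbons flanking the ring oxygen. In `[O:7]=[c:10]1[cH:5][c:2](C(F)(F)F)[o:1][cH:9][c:3]1C(F)(F)F` one group stands beside the ring oxygen, and the other stands beside the ring carbon that carries the carbonyl oxygen. On either way, C2-C5 rises to a double bond, while O1-C2 and C5-C10 each drop to a single bond and C3-C9 drops to a double bond, all in the same step.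

Three questions are open. How far has each new bond come at its transition state? What barrier does each way have? Where do the two transition states differ?

For the progress of the bonds, the bond orders are of Wiberg's kind, in the IAO basis, at B3LYP-D3(BJ)/def2-SVP. Take the pair O1-C3 and C10-C9: O1-C3 has made 19% of its change in bond order at the transition state of the substituted carbon at acyl oxygen path, and C10-C9 has made 28% of its change in bond order. Now the pair O1-C9 and C10-C3: O1-C9 has made 21% of its change in bond order at the transition state of the substituted carbon at ketene carbon path, and C10-C3 has made 26% of its change in bond order.

The heights of the two saddle points come next, and energies are given in electronic energy at ωB97M-V/def2-TZVP//B3LYP-D3(BJ)/def2-SVP in the gas phase, unless something else is named, and a barrier is counted from the separated molecules. In the calculation, from the substituted carbon at ketene carbon path to the substituted carbon at acyl oxygen path the barrier in electronic energy above the separated molecules at ωB97M-V/def2-TZVP//B3LYP-D3(BJ)/def2-SVP in the gas phase goes up by 1.5 kcal/mol, from 21.3 kcal/mol to 22.8 kcal/mol. On these barriers, the substituted carbon at ketene carbon path is favoured over the substituted carbon at acyl oxygen path, of the paths computed.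

The comparison of the two transition states starts with their place along the path: the transition state is early in both paths. For the extent of bond making, the mean share of their change in bond order that the two forming bonds have made at the transition state of the substituted carbon at ketene carbon path, 24%, and that at the transition state of the substituted carbon at acyl oxygen path, 24%, are about the same. How evenly do the two new bonds of a path share that progress? The synchronicity at the transition state of the substituted carbon at acyl oxygen path, 0.82, is smaller than that at the transition state of the substituted carbon at ketene carbon path, 0.91.

Beyond the transition states lie the two products, and the reaction energy in electronic energy between the separate, relaxed molecules of the two sides at ωB97M-V/def2-TZVP//B3LYP-D3(BJ)/def2-SVP in the gas phase on the substituted carbon at acyl oxygen path, -58.3 kcal/mol, is higher than that on the substituted carbon at ketene carbon path, -60.0 kcal/mol. The two barriers can also be set side by side at the level that supplied the geometries: the barrier in electronic energy above the separated molecules at B3LYP-D3(BJ)/def2-SVP in the gas phase on the substituted carbon at acyl oxygen path, 14.8 kcal/mol, is higher than that on the substituted carbon at ketene carbon path, 13.6 kcal/mol.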